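`CCOC1=[CH:8][C@@H:2]2[N:4]=[N:3][C@@:1]1(C)[N:9]=[N:5]2`

The bonds C1-N9 and N5-C2 are the ones to watch in `CCOC1=[CH:8][C@@H:2]2[N:4]=[N:3][C@@:1]1(C)[N:9]=[N:5]2>>CCOc1[c:1](C)[n:3][n:4][cH:2][cH:8]1.[N:5]#[N:9]`. As drawn, from left to right, this step is a retro-Diels-Alder loss of dinitrogen from the bicyclic adduct of an azine and an alkyne. Three bridges of two atoms each span the two bridgehead carbons of the reactant. The bridgeheads are C1 and C2. Two of the bridges are nitrogen units, N4-N3 and N9-N5, each drawn with a nitrogen-nitrogen double bond, and the third is the carbon-carbon double bond from C8 to the ring carbon bearing the ethoxy group. C1 carries a methyl group and is bonded to N3, to N9 and to the ethoxy-bearing carbon. C2 carries a hydrogen and is bonded to N4, to N5 and to C8. Two molecules stand on the product side. One is dinitrogen, made up of N5 and N9. The other is a pyridazine, an aromatic six-membered ring with two adjacent ring nitrogens and with methyl and ethoxy groups on neighbouring ring carbons. C1-N9 and N5-C2 are lost, and N9-N5 rises to a triple bond. No pair of atoms unbonded on the reactant side is bonded on the product side. C1-N3, C2-N4 and C2-C8, drawn single in the reactant, gain double-bond character as bonds of the aromatic ring, and N4-N3, drawn double in the reactant, becomes a bond of that ring as well. By reaction energy is meant the difference between the separate, relaxed molecules of the two sides; the comparison is of electronic energies in the gas phase; both levels are run on one set of geometries, from B3LYP-D3(BJ)/def2-SVP. This step's reaction energy is -62.1 kcal/mol at B3LYP-D3(BJ)/def2-SVP and -66.3 kcal/mol at B3LYP-D3(BJ)/def2-TZVP: a shift of -4.2 kcal/mol. For this class (44 counted steps), the shift has a median of -4.2 kcal/mol, eight of ten from -4.5 kcal/mol to -4.0 kcal/mol; among those counted, this step lies inside that span. With a further step of this class in hand, take 4.2 kcal/mol off the value at B3LYP-D3(BJ)/def2-SVP, and the result estimates that step's reaction energy at B3LYP-D3(BJ)/def2-TZVP, give or take 0.3 kcal/mol (how far that span reaches from its median); such a margin covers the move from one level to the other and says nothing of the error left at the second. On this step -62.1 kcal/mol less 4.2 kcal/mol gives -66.3 kcal/mol, which is the value computed at B3LYP-D3(BJ)/def2-TZVP to the tenth.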